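`[CH2:1]=[N+:8]=[N-:7].CS(=O)(=O)[C:4](C)=[CH2:6]`

The ring of reacting atoms at the saddle point has five members, C1, N8, N7, C6 and C4, and all five carry their labels in the reaction as drawn: `[CH2:1]=[N+:8]=[N-:7].CS(=O)(=O)[C:4](C)=[CH2:6]>>CS(=O)(=O)[C@:4]1(C)[CH2:1][N:8]=[N:7][CH2:6]1`. As drawn, from left to right, this step is a 1,3-dipolar cycloaddition of a diazo compound to an alkene.

The diazo compound is diazomethane, `[CH2:1]=[N+:8]=[N-:7]`. Its carbon C1 is a methylene end, joined by a double bond to the central nitrogen N8, which bears the formal positive charge. The terminal nitrogen N7 bears the formal negative charge. The alkene is `[CH2:6]=[C:4](C)S(C)(=O)=O`, and its double bond runs between C4 and C6. C6 is a methylene end with two hydrogens. C4 has no hydrogen: it bears a methyl group and a methylsulfonyl group, attached through sulfur, and that sulfur holds two oxygens and a second methyl group. Every bond of these two substituents is drawn the same on both sides of the arrow.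

Two bonds form. C1-C4 joins the diazo carbon to the substituted alkene carbon, and N7-C6 joins the terminal nitrogen to the methylene end of the alkene. C1-N8 drops to a single bond, and C4-C6 drops to a single bond. N8-N7 is drawn as a double bond on both sides of the arrow. In the ring of the product, C4 bears C1, C6, the methyl group and the methylsulfonyl group; C1 and C6 are methylene carbons, each bound to one nitrogen, and N8 and N7 carry no formal charge.

Counted from the separated molecules; in this class two molecules meet at the saddle point; all at B3LYP-D3(BJ)/def2-SVP in the gas phase, the geometries and harmonic frequencies too. Zero-point energy is what a molecule's vibrations keep at absolute zero; a barrier takes in its change from starting point to saddle point. 5.2 kcal/mol in electronic energy, 7.4 kcal/mol with zero-point energy: a correction of +2.2 kcal/mol. Over 641 counted reactions of the class: a median of +1.6 kcal/mol, +1.2 kcal/mol to +2.0 kcal/mol for four in five. Adding 1.6 kcal/mol to the electronic barrier of each of these reactions gave the one with zero-point energy to within 0.4 kcal/mol in at least four cases in five: the margin to keep. For this reaction the sum is 6.8 kcal/mol, the computed barrier 7.4 kcal/mol: a gap of 0.6 kcal/mol, outside the margin.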